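A: Start with `Nn1c[n:3][c:1](=[O:7])[cH:4][cH:9]1`. It is a six-membered ring with two nitrogens. One of them carries an exocyclic amino group, and C9 is bonded to that nitrogen. The other is N3, which is bonded to the carbonyl carbon C1. O7 sits on C1, and C4 links C1 to C9.

B: And the product?

A: `NN1C=[N:3][CH:9]1[CH:4]=[C:1]=[O:7]`. The ring there has four members, and C9 carries a side arm made of C4, C1 and O7. In terms of bonds, C9-N3 forms and C1-N3 breaks. C9-C4 drops to a single bond, and C1-C4 rises to a double bond.

B: What would one say from the drawings alone?

A: The forecaster reasoned that the reactant gives up the delocalisation of its ring and a firm amide-like link at C1-N3. It thought that a small ring and a ketene arm are poor compensation, so the step should cost a great deal. The forecaster inferred from this that the transition state would be late. On the sequence, the forecaster argued, probably mistakenly, that the carbonyl group at C1 would take up the electrons of the breaking bond, which in an acyl-nitrogen cleavage normally leave with the nitrogen. It reasoned that N3 would still be badly placed to reach C9, so C1-N3 should stretch before C9-N3 closes. The new bond was expected to close only beyond the top, so the path should show two stages around one transition state.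

B: Then we need conventions before any value.

A: Two of them. For energies, unless something else is named, an energy here is an electronic energy at B3LYP-D3(BJ)/def2-SVP in the gas phase, and a barrier is counted from the minimum at the reactant end of the path. For the bonds, by bond order is meant the Wiberg bond order in the IAO basis, by charge the IAO charge.

B: Where do N3, C9 and C1 stand at the top of the path?

A: In the calculation, at 25% of the stretch of the path in which the bonds change the electronic energy at B3LYP-D3(BJ)/def2-SVP in the gas phase is 95.5 kcal/mol above the minimum at the reactant end of the path, with C9-N3 at 1.97 Å (bond order 0.52), C1-N3 at 1.57 Å (0.79).

B: So how high is the step?

A: The optimised saddle point corresponds to a barrier of 95.5 kcal/mol in electronic energy above the minimum at the reactant end of the path at B3LYP-D3(BJ)/def2-SVP in the gas phase. A single-point check on the same geometry gives a barrier of 95.8 kcal/mol in electronic energy above the minimum at the reactant end of the path at ωB97M-V/def2-TZVP//B3LYP-D3(BJ)/def2-SVP in the gas phase.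

B: Against the value read from the drawings?

A: On the height, the blind forecast of 58.0 kcal/mol for the barrier in electronic energy above the minimum at the reactant end of the path at B3LYP-D3(BJ)/def2-SVP in the gas phase lies 37.5 kcal/mol under the calculated value.

B: Where on the path is that saddle point?

A: The transition state lies at 26% of the stretch of the path in which the bonds change. The blind forecast that the transition state would be late does not hold: judged by how far the bond changes have come, the transition state is central.

B: Next I would look at the old link from N3 to the carbonyl carbon, further toward the product end.

A: There, at 74% of the stretch of the path in which the bonds change the electronic energy at B3LYP-D3(BJ)/def2-SVP in the gas phase is 69.6 kcal/mol above the minimum at the reactant end of the path, with C9-N3 at 1.50 Å (bond order 0.95), C1-N3 at 1.99 Å (0.29).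

B: Which of the two bonds to N3 moves when?

A: The midpoints answer that: C9-N3 is half changed at 25% of the stretch of the path in which the bonds change, and C1-N3 is half changed at 55% of that stretch. As for the sequence, the blind forecast that C1-N3 would change before C9-N3 along the path does not hold: along the path C1-N3 lags behind C9-N3.

B: And the number of stages?

A: Regarding the shape of the path, the forecast that the path would run in two stages does not hold: the path runs in one stage.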